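Which groups sit on the reacting atoms in `CO[C:4]1=[CH:9][C:2](=O)[C@@H:1]1C[Si](C)(C)C>>CO/[C:4]([CH:9]=[C:2]=O)=[CH:1]/C[Si](C)(C)C`? As drawn, C4 bears a methoxy group, C1 bears a hydrogen and a trimethylsilylmethyl group, C2 bears a carbonyl oxygen, and C9 bears one hydrogen. As drawn, from left to right, this step is an electrocyclic ring opening of a cyclobutenone to a vinylketene.

How are these atoms joined in the reactant? C1, C2, C9 and C4 form a four-membered ring. The ring's carbon-carbon double bond lies between C4 and C9, which places the methoxy oxygen directly on an alkene carbon. C2, the carbonyl carbon, is bonded to C9 on one side and to C1 on the other. C1 is the one saturated carbon of the ring and a stereocentre as drawn.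

Where does the silicon stand? It lies outside the ring, on the side chain of C1, with a methylene carbon between C1 and the silicon. That silicon keeps its three methyl groups and its methylene carbon on both sides of the arrow.

Which bonds change? One bond breaks: C2-C1, the ring bond between the carbonyl carbon and the saturated carbon. No new bond forms. C2-C9 rises to a double bond, C4-C1 rises to a double bond, and C9-C4 drops to a single bond.

What is new in the product? The ring is gone, and an open chain takes its place. C2 now bears two double bonds, one to C9 and one to its oxygen, which makes a ketene end. C1 is now an alkene carbon and no longer a stereocentre.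

On geometries from B3LYP-D3(BJ)/def2-SVP throughout: electronic energies in the gas phase, with barriers from the reactant at its lowest located minimum. This step's barrier reads 28.7 kcal/mol at B3LYP-D3(BJ)/def2-SVP and 26.4 kcal/mol at B3LYP-D3(BJ)/def2-TZVP, a move by -2.3 kcal/mol. Eight of ten of the 578 steps of its class computed alike show a move between -2.1 kcal/mol and -0.7 kcal/mol, with a median of -1.3 kcal/mol: this step lies under the lower end of that span. The barrier at B3LYP-D3(BJ)/def2-SVP with the class's median added came within 0.8 kcal/mol of the barrier at B3LYP-D3(BJ)/def2-TZVP in eight of ten or more of these steps: allow for as much on a next step of the class. Tried on this step: 27.4 kcal/mol expected, 26.4 kcal/mol found at B3LYP-D3(BJ)/def2-TZVP: off by 1.0 kcal/mol, outside the allowance.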